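`C[C:1]1(C)[O:4][CH:8]=[C:2]1C(=O)C(F)(F)F>>C[C:1](C)=[C:2](C(=O)C(F)(F)F)[CH:8]=[O:4]`

`CC(=O)OC[C:2]1=[CH:8][O:4][C:1]1(C)C>>CC(=O)OC[C:2]([CH:8]=[O:4])=[C:1](C)C`

The two reactions drawn here belong to one class: read from left to right, each is a four-electron ring opening of a 2H-oxete.

The two drawn reactants differ at a single position, the group on C2. In the trifluoroacetyl member that group is joined to C2 through its carbonyl carbon, which carries a trifluoromethyl group; in the acetoxymethyl member it is joined through a methylene carbon, which carries the oxygen of an acetate ester. The rest of the two molecules is common to both. Each is a four-membered ring of C1, C2, C8 and O4. C1 bears two methyl groups, C8 bears one hydrogen, and C2 and C8 share the ring's double bond. The reaction as drawn breaks one bond, O4-C1, and forms no new bond between atoms. Around the ring, O4-C8 rises to a double bond, C2-C1 rises to a double bond and C8-C2 drops to a single bond. The varied group stands on C2, which is neither end of the bond that breaks; C2 is bonded directly to C1, one of those ends. Each product is an open chain: C8 and O4 form an aldehyde group on C2, and C1, with its two methyl groups, is joined to C2 by a carbon-carbon double bond, with the varied group on C2.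

Gaps of 1.0 kcal/mol or less are left uncalled; electronic energy and the gas phase apply to every barrier here; a barrier means, for both members, the height above the reactant at its lowest located minimum; no structure is optimised anew for either level: the geometries are those of B3LYP-D3(BJ)/def2-SVP.

The trifluoroacetyl member comes to a barrier of 24.8 kcal/mol at M06-2X/def2-TZVP, the acetoxymethyl member to one of 28.4 kcal/mol, a gap of 3.6 kcal/mol with the trifluoroacetyl member as the lower.

The trifluoroacetyl member's barrier stands at 22.4 kcal/mol and the acetoxymethyl member's at 25.8 kcal/mol at ωB97M-V/def2-TZVP; the gap is 3.4 kcal/mol, and the lower barrier is the trifluoroacetyl member's.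

The trifluoroacetyl member's barrier moves by -2.4 kcal/mol from M06-2X/def2-TZVP to ωB97M-V/def2-TZVP, the acetoxymethyl member's by -2.6 kcal/mol: the gap (the acetoxymethyl member's barrier less the trifluoroacetyl member's) goes from +3.6 kcal/mol to +3.4 kcal/mol and so moves by 0.2 kcal/mol.

For the 368 pairs counted in this class, which 264 reactions make up, the sizes of the moves have these medians: 2.6 kcal/mol for a barrier, 0.2 kcal/mol for a gap; for eight of ten gaps the move is 0.4 kcal/mol or less; counted over the 296 pairs whose gap is called at M06-2X/def2-TZVP: the same order at ωB97M-V/def2-TZVP in 288, the other order in none, too close to call in 8; this pair is one of those counted.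

For a further pair of this class, what the gap is at M06-2X/def2-TZVP serves as the estimate at ωB97M-V/def2-TZVP, and eight of ten stay within 0.4 kcal/mol of that; a single barrier is another matter: its median move, 2.6 kcal/mol, is at least twice the gap's, 0.2 kcal/mol; none of these numbers says how accurate either level is.

This pair's own move of the gap, 0.2 kcal/mol, lies within the 0.4 kcal/mol that covers eight cases of ten; the pair's order holds: the trifluoroacetyl member has the lower barrier at M06-2X/def2-TZVP and at ωB97M-V/def2-TZVP.

How often such an estimate holds was counted on some computed cases of the class; for further cases it may hold less often.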